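`COC[C:3](C)=[CH2:5].FC(F)(F)[C:6](=[O:1])[O:8][OH:4]>>COC[C@@:3]1(C)[CH2:5][O:4]1.FC(F)(F)[C:6]([OH:1])=[O:8]`

`COC[C:3](C)=[CH2:5].C[C:6](=[O:1])[O:8][OH:4]>>COC[C@:3]1(C)[CH2:5][O:4]1.C[C:6]([OH:1])=[O:8]`

One class holds both reactions shown: taken from left to right as drawn, either one is an epoxidation of an alkene by a peracid (the Prilezhaev reaction).

In the trifluoromethyl member and the methyl member alike, the alkene on the left-hand side is `[CH2:5]=[C:3](C)COC`: C3 carries a methyl group and a methoxymethyl group and is double-bonded to the methylene carbon C5. Beside it stands a peracid, with the chain C6, O8, O4, H4 and with O1 as the carbonyl oxygen on C6: `[O:1]=[C:6]([O:8][OH:4])C(F)(F)F` in the trifluoromethyl member, `C[C:6](=[O:1])[O:8][OH:4]` in the methyl member. The right-hand side of each holds an epoxide and an acid: `COC[C@@:3]1(C)[CH2:5][O:4]1` and `[O:8]=[C:6]([OH:1])C(F)(F)F` in the trifluoromethyl member, `COC[C@:3]1(C)[CH2:5][O:4]1` and `C[C:6](=[O:8])[OH:1]` in the methyl member. The epoxides are drawn as mirror images, but the hand is arbitrary: each reaction gives both enantiomers. Three bonds are new on the right, in both reactions: C5-O4 and C3-O4 form and close a three-membered ring of C3, C5 and O4, and H4-O1 forms. Two are gone: O4-H4 and O4-O8 break. C5-C3 drops to a single bond, C6-O1 drops to a single bond, and O8-C6 rises to a double bond. The one group that is changed stands on C6: trifluoromethyl in the trifluoromethyl member, methyl in the methyl member. On each side of the reaction it sits directly on C6, an atom whose bonds change. On the left that atom belongs to the peracid; on the right it belongs to the acid, a separate molecule from the epoxide.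

Reactants and products keep the structures optimised at B3LYP-D3(BJ)/def2-SVP, at whichever level their energy is computed; the four reaction energies are electronic energies, computed for the gas phase; right-hand side less left-hand side, taken between the separate, relaxed molecules of the two sides: that is either member's reaction energy; a difference of 1.0 kcal/mol or less is too close to call; above that, the lower reaction energy is the more negative or less positive one.

The trifluoromethyl member has a reaction energy of -53.7 kcal/mol at B3LYP-D3(BJ)/def2-SVP, the methyl member one of -50.1 kcal/mol, so that the trifluoromethyl member lies 3.6 kcal/mol lower.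

For the reaction energy at B3LYP-D3(BJ)/def2-TZVP the calculation returns -49.8 kcal/mol for the trifluoromethyl member and -46.5 kcal/mol for the methyl member: the trifluoromethyl member is lower in reaction energy by 3.3 kcal/mol.

The difference, the methyl member's reaction energy less the trifluoromethyl member's, is itself a reaction energy: that of a formal exchange, the methyl member's reaction run forwards and the trifluoromethyl member's run backwards.

The step from B3LYP-D3(BJ)/def2-SVP to B3LYP-D3(BJ)/def2-TZVP changes the reaction energy of the trifluoromethyl member by +3.9 kcal/mol and that of the methyl member by +3.6 kcal/mol; the difference was +3.6 kcal/mol and becomes +3.3 kcal/mol: a change of 0.3 kcal/mol.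

For this class the count runs over 756 pairs, which draw on 492 reactions: the median sizes are 2.8 kcal/mol for the shift of a reaction energy and 0.2 kcal/mol for the change of a difference; in eight pairs out of ten the change stays at 0.5 kcal/mol or less; 418 pairs can be ranked at B3LYP-D3(BJ)/def2-SVP, and at B3LYP-D3(BJ)/def2-TZVP the ranking is unchanged in 401, reversed in none and lost, as too close, in 17; the pairs counted for the class include this pair.

If a pair is a new one of this class, the difference at B3LYP-D3(BJ)/def2-TZVP can be put equal to the one at B3LYP-D3(BJ)/def2-SVP, a rule that is off by 0.5 kcal/mol or less eight times out of ten; of the 418 ranked pairs the ranking survives in 401; a difference changes by 0.2 kcal/mol in the median, a reaction energy on its own shifts by 2.8 kcal/mol: at least twice as much; agreement between the two settings is counted; the accuracy of either level is a separate matter.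

This pair: a change of 0.3 kcal/mol in the difference, within the 0.5 kcal/mol that covers eight pairs in ten; the trifluoromethyl member stays the lower member, at B3LYP-D3(BJ)/def2-SVP and at B3LYP-D3(BJ)/def2-TZVP.

How often such an estimate holds was counted on some computed cases of the class; for further cases it may hold less often.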